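A: Start from the drawing, `C=[C:4](N)[C:3](C)(C)[C-:8]=[NH2+:1]>>C=[C:4](N)[C:8]([NH2:1])=[C:3](C)C`. C3 is a quaternary carbon that carries two methyl groups. On one side it is bonded to C4, the inner carbon of an alkene that also bears an amino group and a terminal methylene. On the other side it is bonded to C8, which is drawn with a negative charge and a double bond to the positively charged N1.

B: And the product, `C=C(N)C(N)=C(C)C`?

A: There C4 is attached to C8. C8-C4 forms and C4-C3 breaks, so the whole amino-substituted vinyl group shifts from one carbon to its neighbour. C8-N1 drops to a single bond, which leaves a neutral amino group. C8-C3 rises to a double bond, and the formal charges vanish.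

B: What do the reacting atoms look like at the saddle point?

A: C3, C4 and C8 make up a three-membered ring there. C8-N1 lies outside that ring.

B: Fine. Where do the geometries come from?

A: Saddle point and both minima were optimised at B3LYP-D3(BJ)/def2-SVP. Every other level is a single point on those structures. As a convention, what follows is electronic energy at B3LYP-D3(BJ)/def2-SVP in the gas phase wherever nothing else is named, with each barrier counted from the minimum at the reactant end of the path.

B: Then my questions are these. What does the dispersion term do to the barrier? How far does the number differ at each of the two levels with the triple-zeta basis?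

A: Dispersion to begin with: at B3LYP-D3(BJ)/def2-SVP, in electronic energy, the D3(BJ) dispersion term moves the barrier, counted from the minimum at the reactant end of the path, by 0.5 kcal/mol, which counts as about the same.

B: Next level?

A: For that one, in electronic energy in the gas phase, the change from B3LYP-D3(BJ)/def2-SVP to M06-2X/def2-TZVP//B3LYP-D3(BJ)/def2-SVP moves the barrier, counted from the minimum at the reactant end of the path, by 0.7 kcal/mol, which counts as about the same.

B: And the remaining one?

A: Here, in electronic energy in the gas phase, the change from B3LYP-D3(BJ)/def2-SVP to ωB97M-V/def2-TZVP//B3LYP-D3(BJ)/def2-SVP raises the barrier, counted from the minimum at the reactant end of the path, by 2.7 kcal/mol.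

B: Now the heights themselves, in the same order.

A: Keeping the structures of the saddle point and of the minima on both sides as B3LYP-D3(BJ)/def2-SVP gave them, the barrier in electronic energy above the minimum at the reactant end of the path in the gas phase is 34.1 kcal/mol at B3LYP-D3(BJ)/def2-SVP, 33.6 kcal/mol at B3LYP/def2-SVP, 34.8 kcal/mol at M06-2X/def2-TZVP and 36.8 kcal/mol at ωB97M-V/def2-TZVP.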